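`[CH3:7][OH:3].C/[N:2]=[CH:8]/CC(F)(F)F`

The bonds to be made are H7-C8 and H3-N2, and the bonds to be broken are H7-C7 and O3-H3, in the reaction `[CH3:7][OH:3].C/[N:2]=[CH:8]/CC(F)(F)F>>[CH2:7]=[O:3].C[NH:2][CH2:8]CC(F)(F)F`. The step drawn here, read from left to right, is an uncatalysed transfer of two hydrogens from an alcohol to an imine.

The alcohol `[CH3:7][OH:3]` is methanol: one carbon, C7, joined by a single bond to one oxygen, O3. C7 carries three hydrogens, and H7 is the one that reacts. O3 carries a single hydrogen, H3. The reacting hydrogens of the alcohol therefore stand on neighbouring atoms, one on carbon and one on oxygen. The imine `C/[N:2]=[CH:8]/CC(F)(F)F` has a double bond between C8 and N2. N2 carries a methyl group and no hydrogen. C8 carries one hydrogen and a methylene group, and that methylene group bears the trifluoromethyl group. Neither these groups nor the methyl group on N2 has a bond on the list of changes. Each molecule thus brings two reacting atoms: C7 and O3 from the alcohol, C8 and N2 from the imine.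

H7 leaves C7 and forms a new bond to C8. H3 leaves O3 and forms a new bond to N2. C7-O3 rises to a double bond, and C8-N2 drops to a single bond. No bond forms between a heavy atom of the alcohol and a heavy atom of the imine, so two molecules react and two molecules result. These are formaldehyde, `[CH2:7]=[O:3]`, in which O3 bears no hydrogen and C7 bears two, and the secondary amine `C[NH:2][CH2:8]CC(F)(F)F`, in which N2 now bears the former H3 and C8 now bears the former H7.

B3LYP-D3(BJ)/def2-SVP for energies, geometries and harmonic frequencies alike, ideal gases at 298.15 K and 1 atm each; in this class two molecules meet at the saddle point, and barriers count from the separated molecules. A Gibbs free energy of activation adds to the electronic barrier the changes in zero-point energy, thermal enthalpy and, times minus the temperature, entropy. This reaction's barrier: 19.7 kcal/mol in electronic energy, 30.2 kcal/mol in free energy; the correction is +10.5 kcal/mol. Two molecules become one unit at the saddle point, so free motion turns into vibration: the entropy term alone comes to +12.9 kcal/mol. In the 76 reactions counted for this class the median correction is +10.6 kcal/mol, four in five from +10.0 kcal/mol to +12.3 kcal/mol; here it lies inside that range. What to try on a further reaction of the class: add 10.6 kcal/mol, allow a margin of 1.7 kcal/mol; at least four cases in five stayed inside that. For this reaction the sum is 30.3 kcal/mol, the computed barrier 30.2 kcal/mol: a gap of 0.1 kcal/mol, inside the margin.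

How often such an estimate holds was counted on some computed cases of the class; for further cases it may hold less often.

With the geometries unchanged, a better level, ωB97M-V/def2-TZVP, gives this step an electronic barrier of 30.9 kcal/mol.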